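`CO/[CH:4]=[CH:9]/[CH:2]=[CH2:6].CO/[CH:3]=[CH:7]/[N+](=O)[O-]`

Two new bonds have to be made, C6-C3 and C4-C7, and nothing has to be broken outright. The diene `CO/[CH:4]=[CH:9]/[CH:2]=[CH2:6]` offers its two ends: C6, a methylene carbon, and C4, which bears a methoxy group. The alkene `CO/[CH:3]=[CH:7]/[N+](=O)[O-]` offers C3, which bears a methoxy group, and C7, which bears the nitro group. When both contacts close, the result is `CO[C@H:4]1[CH:9]=[CH:2][CH2:6][C@H:3](OC)[C@H:7]1[N+](=O)[O-]`, a six-membered carbocycle. Within the carbon chain of the diene, C6-C2 drops to a single bond, C9-C4 drops to a single bond, and C2-C9 rises to a double bond. In the alkene, C3-C7 drops to a single bond.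

At the saddle point the reacting atoms C6, C2, C9, C4, C7 and C3 form a ring of six atoms, and the approach is endo. The saddle point and the minima on both sides were optimised at B3LYP-D3(BJ)/def2-SVP in the gas phase; every other level enters as a single point on those optimised structures.

How high does the saddle point lie, and what does the product side give back? As a convention, energies are given in electronic energy at B3LYP-D3(BJ)/def2-SVP in the gas phase, unless something else is named, and a barrier is counted from the separated molecules. At the level of the optimisation the climb comes out as a barrier of 10.4 kcal/mol in electronic energy above the separated molecules at B3LYP-D3(BJ)/def2-SVP in the gas phase. The product side is described by a reaction energy in electronic energy between the separate, relaxed molecules of the two sides at B3LYP-D3(BJ)/def2-SVP in the gas phase that comes to -34.9 kcal/mol.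

What does a change of basis set alone do to these values? The calculation finds a barrier of 10.1 kcal/mol in electronic energy above the separated molecules at B3LYP-D3(BJ)/6-31G(d)//B3LYP-D3(BJ)/def2-SVP in the gas phase. Set against B3LYP-D3(BJ)/def2-SVP, B3LYP-D3(BJ)/6-31G(d)//B3LYP-D3(BJ)/def2-SVP moves the barrier, counted from the separated molecules, by 0.3 kcal/mol, which counts as about the same, both in electronic energy in the gas phase. For the product side this level has a reaction energy in electronic energy between the separate, relaxed molecules of the two sides at B3LYP-D3(BJ)/6-31G(d)//B3LYP-D3(BJ)/def2-SVP in the gas phase that comes to -35.0 kcal/mol.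

What happens when functional and basis set are both exchanged? The single points then yield a barrier of 16.0 kcal/mol in electronic energy above the separated molecules at ωB97X-D/6-311+G(d,p)//B3LYP-D3(BJ)/def2-SVP in the gas phase. The product side appears as a reaction energy in electronic energy between the separate, relaxed molecules of the two sides at ωB97X-D/6-311+G(d,p)//B3LYP-D3(BJ)/def2-SVP in the gas phase that comes to -38.5 kcal/mol. Set against B3LYP-D3(BJ)/def2-SVP, ωB97X-D/6-311+G(d,p)//B3LYP-D3(BJ)/def2-SVP raises the barrier, counted from the separated molecules, by 5.5 kcal/mol, both in electronic energy in the gas phase.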